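`CC(=O)c1ccc([C@@H:8]([F:6])[CH2:2][SiH3:7])cc1`

C8 bears the fluorine F6, one hydrogen and a benzene ring whose para position holds an acetyl group. Its neighbour C2 is a methylene carbon, and C2 bears the silyl group, with Si7 as its silicon. Fluorine and silicon therefore stand on adjacent carbons. The step as drawn is `CC(=O)c1ccc([C@@H:8]([F:6])[CH2:2][SiH3:7])cc1>>CC(=O)c1ccc([CH:8]=[CH2:2])cc1.[F:6][SiH3:7]`. The step drawn here, read from left to right, is a four-centre beta-elimination of a 2-substituted ethylsilane.

Which bonds must change? Reading the two sides, Si7-F6 forms, while Si7-C2 breaks and C8-F6 breaks. C2-C8 rises to a double bond. On the right of the arrow, F6 sits on Si7 in a separate small molecule, and the benzene ring carries a vinyl group.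

How high is the barrier to this change, and how far does the number differ from one level to another? The saddle point and the minima on both sides were optimised at B3LYP-D3(BJ)/def2-SVP, and every other level here is a single point on those geometries. Barriers are counted from the reactant at its lowest located minimum; unless something else is named they are given in electronic energy, in the gas phase, at B3LYP-D3(BJ)/def2-SVP. The climb comes out as a barrier above the reactant at its lowest located minimum, in electronic energy at B3LYP-D3(BJ)/def2-SVP in the gas phase that comes to 32.3 kcal/mol. For the step as a whole there is a -9.8 kcal/mol reaction energy between the separate, relaxed molecules of the two sides, in electronic energy at B3LYP-D3(BJ)/def2-SVP in the gas phase.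

What does B3LYP-D3(BJ)/def2-TZVP give, with the functional kept and the basis set exchanged? The single points yield a barrier above the reactant at its lowest located minimum, in electronic energy at B3LYP-D3(BJ)/def2-TZVP//B3LYP-D3(BJ)/def2-SVP in the gas phase that comes to 27.4 kcal/mol. The step here carries a -19.2 kcal/mol reaction energy between the separate, relaxed molecules of the two sides, in electronic energy at B3LYP-D3(BJ)/def2-TZVP//B3LYP-D3(BJ)/def2-SVP in the gas phase. From B3LYP-D3(BJ)/def2-SVP to B3LYP-D3(BJ)/def2-TZVP//B3LYP-D3(BJ)/def2-SVP the barrier, counted from the reactant at its lowest located minimum, falls by 4.9 kcal/mol; both barriers are in electronic energy in the gas phase.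

Another functional comes next, with the first basis set again: what of PBE0-D3(BJ)/def2-SVP? The calculation arrives at a barrier above the reactant at its lowest located minimum, in electronic energy at PBE0-D3(BJ)/def2-SVP//B3LYP-D3(BJ)/def2-SVP in the gas phase that comes to 34.7 kcal/mol. For the two sides it has a -4.0 kcal/mol reaction energy between the separate, relaxed molecules of the two sides, in electronic energy at PBE0-D3(BJ)/def2-SVP//B3LYP-D3(BJ)/def2-SVP in the gas phase. From B3LYP-D3(BJ)/def2-SVP to PBE0-D3(BJ)/def2-SVP//B3LYP-D3(BJ)/def2-SVP the barrier, counted from the reactant at its lowest located minimum, rises by 2.4 kcal/mol; both barriers are in electronic energy in the gas phase.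

And PBE0-D3(BJ)/def2-TZVP, with the second basis set? Its single points yield a barrier above the reactant at its lowest located minimum, in electronic energy at PBE0-D3(BJ)/def2-TZVP//B3LYP-D3(BJ)/def2-SVP in the gas phase that comes to 30.2 kcal/mol. The step here carries a -12.5 kcal/mol reaction energy between the separate, relaxed molecules of the two sides, in electronic energy at PBE0-D3(BJ)/def2-TZVP//B3LYP-D3(BJ)/def2-SVP in the gas phase. From B3LYP-D3(BJ)/def2-SVP to PBE0-D3(BJ)/def2-TZVP//B3LYP-D3(BJ)/def2-SVP the barrier, counted from the reactant at its lowest located minimum, falls by 2.1 kcal/mol; both barriers are in electronic energy in the gas phase.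

Two functionals remain. What of M06-2X/6-31G(d)? The climb comes out as a barrier above the reactant at its lowest located minimum, in electronic energy at M06-2X/6-31G(d)//B3LYP-D3(BJ)/def2-SVP in the gas phase that comes to 37.6 kcal/mol. For the two sides there is a -9.4 kcal/mol reaction energy between the separate, relaxed molecules of the two sides, in electronic energy at M06-2X/6-31G(d)//B3LYP-D3(BJ)/def2-SVP in the gas phase. From B3LYP-D3(BJ)/def2-SVP to M06-2X/6-31G(d)//B3LYP-D3(BJ)/def2-SVP the barrier, counted from the reactant at its lowest located minimum, rises by 5.3 kcal/mol; both barriers are in electronic energy in the gas phase.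

That leaves ωB97M-V/def2-TZVP: what does it give? The single points yield a barrier above the reactant at its lowest located minimum, in electronic energy at ωB97M-V/def2-TZVP//B3LYP-D3(BJ)/def2-SVP in the gas phase that comes to 30.4 kcal/mol. The step here carries a -14.9 kcal/mol reaction energy between the separate, relaxed molecules of the two sides, in electronic energy at ωB97M-V/def2-TZVP//B3LYP-D3(BJ)/def2-SVP in the gas phase. From B3LYP-D3(BJ)/def2-SVP to ωB97M-V/def2-TZVP//B3LYP-D3(BJ)/def2-SVP the barrier, counted from the reactant at its lowest located minimum, falls by 1.9 kcal/mol; both barriers are in electronic energy in the gas phase.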